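Which bonds are made and broken in `FC(F)(F)[C:7]#[N+:3][O-:5].C[C@H](Br)[CH:1]=[O:6]>>C[C@H](Br)[C@H:1]1[O:5][N:3]=[C:7](C(F)(F)F)[O:6]1`, and what correction belongs on its reaction energy?

Start with the bonds: C7-O6 forms and O5-C1 forms, and these two are the new bonds on the product side. The step drawn here, read from left to right, is a 1,3-dipolar cycloaddition of a nitrile oxide to a carbonyl group.

The left side holds two molecules. One is `[O-:5][N+:3]#[C:7]C(F)(F)F`, trifluoroacetonitrile oxide, in which C7 carries the trifluoromethyl group and a triple bond to N3. N3 bears a formal plus charge and O5, bonded to it, a formal minus charge. The other is `C[C@H](Br)[CH:1]=[O:6]`, an aldehyde whose carbonyl group is the double bond between C1 and O6. Beside its hydrogen, C1 carries a carbon with a bromine and a methyl group on it, and that carbon is a stereocentre.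

The right side holds one molecule, `C[C@H](Br)[C@H:1]1[O:5][N:3]=[C:7](C(F)(F)F)[O:6]1`, and every atom of both partners stands in it. Its five-membered ring runs through C1, O5, N3, C7 and O6. No bond is lost outright as drawn: the triple bond C7-N3 becomes a double bond, and O6-C1 drops to a single bond. The formal charges on N3 and O5 are gone. C1 is a second stereocentre on this side, drawn with one configuration.

Throughout this class two molecules become one; geometries, harmonic frequencies and energies are all computed at B3LYP-D3(BJ)/def2-SVP in the gas phase; both reaction energies are taken between the separate, relaxed molecules of the two sides, the reactant side's energy being taken off the product side's. The correction of this step is +3.9 kcal/mol: its reaction energy is -35.3 kcal/mol in electronic energy and -31.4 kcal/mol with zero-point energy. The correction is a change in zero-point energy, the energy that every vibration keeps even at absolute zero: where two molecules join, part of their translation and rotation turns into new vibrations, which add to the product side's zero-point energy. Over all 22,029 computed steps in which two molecules become one, whatever their class, none larger than 28 non-hydrogen atoms, the correction has a median of +4.5 kcal/mol, and four in five lie between +3.4 kcal/mol and +5.6 kcal/mol; where no class is known, add 4.5 kcal/mol to the electronic reaction energy and keep a margin of 1.1 kcal/mol. That count is mostly of cycloadditions, though, and a whole class of any kind can lie outside its margin. Among 73 counted steps of this class the median correction is +3.8 kcal/mol; +3.1 kcal/mol to +4.8 kcal/mol holds four in five; the step told here stands inside that range. Knowing the class sharpens the estimate: add 3.8 kcal/mol to the electronic reaction energy of a further step to reach the one with zero-point energy, margin 1.0 kcal/mol (how far that range reaches from its median); a margin here is on the correction alone, not on the reaction energy's own accuracy. Worked on this step, the rule by the count of molecules gives -30.8 kcal/mol; computed: -31.4 kcal/mol; 0.6 kcal/mol apart, inside the count's margin of 1.1 kcal/mol. The class's rule, worked likewise: -35.3 kcal/mol plus 3.8 kcal/mol gives -31.5 kcal/mol, 0.1 kcal/mol from the computed -31.4 kcal/mol, inside the class's margin of 1.0 kcal/mol; of the two the class's rule lands nearer. On the same geometries the more reliable ωB97M-V/def2-TZVP gives this step an electronic reaction energy of -43.7 kcal/mol.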